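Look first at what the forecaster had in front of it: the structures, the bonds that change, the level of theory and the medium. It had no number from the calculation, and neither do you yet. Here is the step as drawn: `COC1(OC)C[C:3]([C:1](=[O:2])[O-:5])([N+:10](=[O:6])[O-:8])C1>>COC1(OC)C[C:3](=[N+:10]([O-:6])[O-:8])C1.[C:1](=[O:2])=[O:5]`.

The step drawn here, read from left to right, is a loss of carbon dioxide from a nitroacetate anion.

What can you read off the drawing? The ring has four carbons. One of them carries two methoxy groups, and the ring carbon opposite it is C3. That carbon bears two groups of its own, the carboxylate with C1 and the nitro group with N10. On the right-hand side, C1-C3 is gone, C3-N10 and C1-O5 rise to double bonds, N10-O6 drops to a single bond, and C1 leaves with O2 and O5 as carbon dioxide. The ring stays closed.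

So what height would you write down for the barrier? The forecaster reasoned that the electron pair of the breaking bond would stay on C3 and flow into the nitro group. It argued that the nitro group would take up this pair very well. That should make the step much easier than the same loss from an ordinary carboxylate. Two costs were expected to work against this. The forecaster thought that the carboxylate would give up part of its solvation as its charge spread out. It also reasoned that flattening C3 within a four-membered ring would add to the bill. The forecaster weighed these costs against the help from the nitro group to arrive at its figure.

And the transition state, what should it look like? The forecaster reasoned that C1-C3 would have to stretch past a normal single bond before the fragments were committed, since conjugation with the nitro group would develop only as C3 flattened. It pictured C3 roughly midway to planar and the saddle point in the middle of the path.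

Now turn to the calculation, and begin with the climb. What follows is free energy (harmonic, 1 atm) at ωB97M-V/def2-TZVP on geometries from B3LYP-D3(BJ)/ma-def2-SVP (with p functions on hydrogen) in a conductor-like polarizable continuum model of water, with each barrier counted from the minimum at the reactant end of the path, wherever nothing else is named; the geometries were optimised in that medium too. For this step the calculation arrives at a barrier that comes to 17.7 kcal/mol above the minimum at the reactant end of the path, in free energy (harmonic, 1 atm) at ωB97M-V/def2-TZVP//B3LYP-D3(BJ)/ma-def2-SVP (with p functions on hydrogen) in a conductor-like polarizable continuum model of water. The blind forecast of 22.0 kcal/mol for the barrier in free energy (harmonic, 1 atm) above the minimum at the reactant end of the path at ωB97M-V/def2-TZVP//B3LYP-D3(BJ)/ma-def2-SVP (with p functions on hydrogen) in a conductor-like polarizable continuum model of water was 4.3 kcal/mol too high.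

What about the step as a whole? From end to end you have a reaction energy that comes to 10.2 kcal/mol between the minima at the two ends of the path, in free energy (harmonic, 1 atm) at ωB97M-V/def2-TZVP//B3LYP-D3(BJ)/ma-def2-SVP (with p functions on hydrogen) in a conductor-like polarizable continuum model of water.

Next comes the breaking bond, and the optimised structures open with a C1-C3 distance of 1.57 Å at the reactant end of the path. The saddle point has a C1-C3 distance of 2.32 Å at the transition state. The forecast of 2.15 Å for C1-C3 was 0.17 Å too short.

Two further measures help you read that structure. Charges are IAO charges and bond orders are Wiberg bond orders in the IAO basis, at B3LYP-D3(BJ)/ma-def2-SVP (with p functions on hydrogen). Take the charges, starting with 0.52 e on C1 at the reactant end of the path and 0.01 e on C3. Next to them stand 0.64 e on C1 at the transition state and -0.06 e on C3.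

What do the bonds look like at the top of the climb? The breaking bond appears as C1-C3 with a bond order of 0.20. On the carbon dioxide side you find O5-C1 with a bond order of 1.81 and C1-O2 with a bond order of 1.81. Around the nitrogen you find C3-N10 with a bond order of 1.28, N10-O6 with a bond order of 1.26 and N10-O8 with a bond order of 1.25.

How far along the path does that put the saddle point? Along the path the bonds change in one stage, and C1-C3 stands at 78% of its change in bond order at the transition state. The blind forecast that the transition state would be central does not hold: the saddle point is late.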